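`N#CC[C:8](=[O:4])[CH2:2][B:7]1OCCCO1`

C8 carries the carbonyl oxygen O4, a cyanomethyl group and the methylene carbon C2, and C2 in turn carries B7. B7 is bonded to two ring oxygens. That ring has six members as drawn. The reaction as drawn is `N#CC[C:8](=[O:4])[CH2:2][B:7]1OCCCO1>>N#CC[C:8]([O:4][B:7]1OCCCO1)=[CH2:2]`. As drawn, from left to right, this step is a 1,3-shift of boron from carbon to oxygen in an alpha-boryl ketone. On the drawn structures, B7-O4 forms and B7-C2 breaks, while C2-C8 rises to a double bond and C8-O4 drops to a single bond.

The forecaster reasoned that a boron-oxygen bond would be considerably stronger than a boron-carbon bond. It reasoned that this gain would more than repay the trade of a carbon-oxygen double bond for a carbon-carbon double bond. It thought that the two ring oxygens would dampen the Lewis acidity of boron and that the new bond to O4 would gain less strength for that reason. It expected the cyanomethyl group to help the product slightly. The forecaster expected the step to run downhill. The forecaster pictured B7 bridging C2 and O4 at the transition state. It reasoned that this arrangement would cost real energy and that the empty orbital on boron would keep the barrier accessible.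

Two questions now stand: how high the climb is, and where the step leads. Unless something else is named, an energy here is an electronic energy at ωB97M-V/def2-TZVP on geometries from B3LYP-D3(BJ)/def2-SVP in the gas phase and a barrier is counted from the reactant at its lowest located minimum. The calculation places the saddle point at a 32.4 kcal/mol barrier at ωB97M-V/def2-TZVP//B3LYP-D3(BJ)/def2-SVP in the gas phase, in electronic energy, above the reactant at its lowest located minimum. On the height of that climb, the blind forecast of 23.0 kcal/mol for the barrier in electronic energy above the reactant at its lowest located minimum at ωB97M-V/def2-TZVP//B3LYP-D3(BJ)/def2-SVP in the gas phase lies 9.4 kcal/mol under the calculated value.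

The same saddle point can be quoted in other kinds of energy. Zero-point energy is the vibrational energy that a molecule keeps even in its lowest vibrational state. With that term included, the saddle point stands at a 30.7 kcal/mol barrier at ωB97M-V/def2-TZVP//B3LYP-D3(BJ)/def2-SVP in the gas phase, in electronic energy with zero-point energy, above the reactant at its lowest located minimum. Enthalpy brings a 30.5 kcal/mol barrier at ωB97M-V/def2-TZVP//B3LYP-D3(BJ)/def2-SVP in the gas phase, in enthalpy, above the reactant at its lowest located minimum. The harmonic free energy comes to a 30.8 kcal/mol barrier at ωB97M-V/def2-TZVP//B3LYP-D3(BJ)/def2-SVP in the gas phase, in free energy (harmonic, 1 atm), above the reactant at its lowest located minimum, and the other standard state gives a 30.8 kcal/mol barrier at ωB97M-V/def2-TZVP//B3LYP-D3(BJ)/def2-SVP in the gas phase, in free energy (harmonic, 1 M), above the reactant at its lowest located minimum. The treatment of low modes then gives a 30.9 kcal/mol barrier at ωB97M-V/def2-TZVP//B3LYP-D3(BJ)/def2-SVP in the gas phase, in free energy (low modes after Grimme, 1 atm), above the reactant at its lowest located minimum, and its companion at the other standard state is a 30.9 kcal/mol barrier at ωB97M-V/def2-TZVP//B3LYP-D3(BJ)/def2-SVP in the gas phase, in free energy (low modes after Grimme, 1 M), above the reactant at its lowest located minimum.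

The count has a second possible start, which is the end of the path itself. From there the climb is a 32.4 kcal/mol barrier at ωB97M-V/def2-TZVP//B3LYP-D3(BJ)/def2-SVP in the gas phase, in electronic energy, above the minimum at the reactant end of the path.

Last comes the destination of the step. The path closes on a reaction energy of -7.6 kcal/mol at ωB97M-V/def2-TZVP//B3LYP-D3(BJ)/def2-SVP in the gas phase, in electronic energy, between the minima at the two ends of the path. The calculation also records a reaction energy of -8.4 kcal/mol at B3LYP-D3(BJ)/def2-SVP in the gas phase, in electronic energy, between the minima at the two ends of the path. The step comes to a reaction energy of -8.3 kcal/mol at ωB97M-V/def2-TZVP//B3LYP-D3(BJ)/def2-SVP in the gas phase, in electronic energy, between the reactant and the product, each at its lowest located minimum. The blind forecast of -12.0 kcal/mol for the reaction energy in electronic energy between the reactant and the product, each at its lowest located minimum at ωB97M-V/def2-TZVP//B3LYP-D3(BJ)/def2-SVP in the gas phase lies 3.7 kcal/mol under the calculated value.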